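Student: How much does the barrier of this step depend on the level at which it is evaluated?

Tutor: Let us begin with the two molecules as drawn. In `C[C:8]1=C[C:3]1(O)[OH:1]` there is a ring of three carbon atoms. C8 is one of its doubly bonded carbons and carries a methyl group. C3 is the saturated ring carbon, and it carries two hydroxyl groups; one of them is O1 with its hydrogen H1. The partner `[NH:4]=[CH2:6]` is an imine with a methylene end, C6, and a nitrogen, N4, that holds one hydrogen.

The product is `C/[C:8](=C/[C:3](O)=[O:1])[CH2:6][NH2:4]`. Reading across, C6-C8 forms and N4-H1 forms, while C3-C8 breaks and O1-H1 breaks. C3-O1 rises to a double bond, giving the acid group, and C6-N4 drops to a single bond, giving the amine. The small carbon ring is opened in the same step. At the saddle point the reacting atoms form a ring of six atoms: O1, H1, N4, C6, C8 and C3.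

The saddle point and the minima on both sides were optimised at B3LYP-D3(BJ)/def2-SVP; every other level is a single point on those geometries. A word on the convention: what follows is electronic energy at B3LYP-D3(BJ)/def2-SVP in the gas phase wherever nothing else is named, with each barrier counted from the separated molecules.

What does a change of level do to the barrier, and by how much? Take the same method without its added term to start with: set against B3LYP-D3(BJ)/def2-SVP, B3LYP/def2-SVP//B3LYP-D3(BJ)/def2-SVP raises the barrier, counted from the separated molecules, by 5.2 kcal/mol, both in electronic energy in the gas phase. For the next level, set against B3LYP-D3(BJ)/def2-SVP, M06-2X/def2-TZVP//B3LYP-D3(BJ)/def2-SVP raises the barrier, counted from the separated molecules, by 10.3 kcal/mol, both in electronic energy in the gas phase. For the remaining one, set against B3LYP-D3(BJ)/def2-SVP, ωB97M-V/def2-TZVP//B3LYP-D3(BJ)/def2-SVP raises the barrier, counted from the separated molecules, by 9.5 kcal/mol, both in electronic energy in the gas phase.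

How high, then, is the barrier at each level? In the calculation, the barrier in electronic energy above the separated molecules in the gas phase, always with the saddle point and the minima on both sides as optimised at B3LYP-D3(BJ)/def2-SVP, comes to 11.4 kcal/mol at B3LYP-D3(BJ)/def2-SVP, 16.6 kcal/mol at B3LYP/def2-SVP, 21.8 kcal/mol at M06-2X/def2-TZVP and 20.9 kcal/mol at ωB97M-V/def2-TZVP.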